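`O=c1o[cH:3][c:4](C(F)(F)F)[cH:8][cH:7]1.C[C:9]#[C:5]C(F)(F)F>>C[C:9]1=[C:5](C(F)(F)F)[C@@H:7]2C(=O)O[C@H:3]1[C:4](C(F)(F)F)=[CH:8]2`

`CO[c:4]1[cH:8][cH:7]c(=O)o[cH:3]1.C[C:9]#[C:5]C(F)(F)F>>CO[C:4]1=[CH:8][C@H:7]2C(=O)O[C@@H:3]1[C:9](C)=[C:5]2C(F)(F)F`

Each of the two reactions drawn here, read from left to right, is a Diels-Alder reaction of a 2-pyrone with an alkyne.

One thing differs between the two drawings: the group on C4 of the pyrone, a trifluoromethyl group in the trifluoromethyl member and a methoxy group in the methoxy member. The alkyne is the same molecule in both, with a methyl group on C9 and a trifluoromethyl group on C5. The pyrone is a six-membered ring holding one ring oxygen and a carbonyl carbon; going round from the ring oxygen, the ring runs through C3, C4, C8 and C7 to the carbonyl carbon. The diene unit is C3, C4, C8 and C7.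

Both members form the same two bonds: C7-C5 and C3-C9. Neither drawing has a bond that breaks. C4-C3 and C7-C8 each drop to a single bond, C8-C4 rises to a double bond, and the triple bond C5-C9 ends up as a double bond.

C4 receives neither new bond. It is directly bonded to C3, which gains C3-C9, and C8 separates it from C7, which gains C7-C5. The changed group therefore sits next to a reacting atom, on an inner carbon of the diene unit.

Each product is a bridged bicyclic lactone. Bridgeheads C3 and C7 are joined by three two-atom bridges: C4 and C8, now double-bonded and still carrying the changed group on C4; C9 and C5; and the ring oxygen with the carbonyl carbon.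

The geometries come from B3LYP-D3(BJ)/def2-SVP for both levels; either member's barrier starts from the separated molecules; gaps of 1.0 kcal/mol or less are left uncalled; the numbers compared are electronic energies in the gas phase. At B3LYP-D3(BJ)/def2-SVP the barrier is 16.7 kcal/mol for the trifluoromethyl member and 15.7 kcal/mol for the methoxy member; with 1.0 kcal/mol between the two, the barriers are too close to call. The barriers at B3LYP-D3(BJ)/def2-TZVP are 21.8 kcal/mol for the trifluoromethyl member and 19.6 kcal/mol for the methoxy member; between the two lies a gap of 2.2 kcal/mol, the methoxy member being the lower. The trifluoromethyl member's barrier moves by +5.1 kcal/mol from B3LYP-D3(BJ)/def2-SVP to B3LYP-D3(BJ)/def2-TZVP, the methoxy member's by +3.9 kcal/mol; the methoxy member's barrier less the trifluoromethyl member's makes a gap of -1.0 kcal/mol before the change and of -2.2 kcal/mol after, a move of 1.2 kcal/mol. For the 533 pairs counted in this class, which 315 reactions make up, a gap moves by 0.5 kcal/mol in the median where a barrier moves by 3.7 kcal/mol (sizes alone), and by 1.0 kcal/mol or less in eight pairs of ten; where the gap is called at B3LYP-D3(BJ)/def2-SVP, in 344 pairs, the order holds at B3LYP-D3(BJ)/def2-TZVP in 296, turns in none and is too close to call in 48; this pair is among those counted. If a further pair of this class is in question, the gap at B3LYP-D3(BJ)/def2-SVP stands for the gap at B3LYP-D3(BJ)/def2-TZVP, give or take 1.0 kcal/mol in eight cases of ten; a single barrier is another matter: its median move, 3.7 kcal/mol, is at least twice the gap's, 0.5 kcal/mol; the 1.0 kcal/mol comes from the spread of the gaps' moves and says nothing of the error of either level. Here the gap moves by 1.2 kcal/mol, which is beyond the allowance of 1.0 kcal/mol; too close to call at B3LYP-D3(BJ)/def2-SVP, the pair's order is called at B3LYP-D3(BJ)/def2-TZVP: the methoxy member has the lower barrier.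

How often such an estimate holds was counted on some computed cases of the class; for further cases it may hold less often.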